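How high is the barrier of the step `COC(=O)c1ccc([C@@:5]2(C(F)(F)F)[CH2:8][C:1](=O)[O:7]2)cc1>>COC(=O)c1ccc([C:5](C(F)(F)F)=[CH2:8])cc1.O=[C:1]=[O:7]`, and how far does that height differ from one setting to another?

Let us begin at the ring, with what the drawing gives us. C5 carries four different groups: the trifluoromethyl group, an aryl ring with a methyl ester at its para position, the ring oxygen O7 and the methylene carbon C8. That makes C5 a stereocentre. C8 has two hydrogens and is joined to C1, the carbonyl carbon. C1 has no hydrogen: it carries its carbonyl oxygen and is joined to O7, and O7 is bonded back to C5. The ring therefore runs C5, C8, C1, O7, four atoms in all, and it is a lactone.

Now read across the arrow. The product side holds two molecules. One is an alkene in which C5 keeps the trifluoromethyl group and the aryl ring, and C8 is a terminal methylene. The other is carbon dioxide, made of C1, O7 and the carbonyl oxygen on C1. The methyl ester appears unchanged on the product side, and the two hydrogens on C8 stay on C8, so no hydrogen moves in this step. C5 has three neighbours in the alkene and is no longer a stereocentre. The ring comes apart along two opposite edges: C8-C1 breaks, and C5-O7 breaks. The remaining two edges give the two fragments, C5 with C8 and C1 with O7. What we want now is the height of the saddle point between the lactone and these two products.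

No structure was relaxed in a solvent: each number there rests on single points at the gas-phase geometries and is set against the gas phase; energies are electronic, at B3LYP-D3(BJ)/def2-SVP, the barrier counted from the minimum at the reactant end of the path; 0.5 kcal/mol or less counts as about the same.

For this step the calculation gives a barrier of 38.3 kcal/mol in the gas phase.

For acetonitrile, the conductor-like model lowers the barrier by 3.2 kcal/mol; SMD lowers it by 2.9 kcal/mol.

For toluene, the conductor-like model lowers the barrier by 1.7 kcal/mol; SMD lowers it by 1.6 kcal/mol.

In the conductor-like model the barrier comes out 1.5 kcal/mol lower in acetonitrile than in toluene.

The charges are IAO charges.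

The labelled atoms as drawn are C1, C5, O7 and C8, the atoms of the lactone ring: C8-C1 breaks, C5-O7 breaks, C8-C5 rises to a double bond and O7-C1 rises to a double bond.

The labelled atoms bear 0.22 e more charge, whatever its sign, at the transition state than at the reactant end of the path.

In every 100 steps computed alike whose labelled atoms bear over 0.10 e more charge, signs aside, at the transition state, acetonitrile in the conductor-like model lowers the barrier in 64, raises it in 16 and leaves it about the same in 20: this step belongs to the 64 with the lower barrier; in SMD acetonitrile lowers this step's barrier. This step's gas-phase barrier is better taken from ωB97M-V/def2-TZVP, which on the same geometries gives 46.4 kcal/mol.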